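`CC[N:5]=[N+:4]=[N-:8].C[C:2]#[C:6]c1ccccn1`

The bonds to be made are N5-C2 and N8-C6, in the reaction `CC[N:5]=[N+:4]=[N-:8].C[C:2]#[C:6]c1ccccn1>>CC[n:5]1[n:4][n:8][c:6](-c2ccccn2)[c:2]1C`. As drawn, from left to right, this step is a 1,3-dipolar cycloaddition of an azide to an alkyne. The azide is ethyl azide, `CC[N:5]=[N+:4]=[N-:8]`, a chain of three nitrogen atoms: N5 carries the ethyl group, N4 stands in the middle with a formal positive charge, and N8 is the terminal atom with a formal negative charge. N5-N4 and N4-N8 are both drawn as double bonds. The alkyne `C[C:2]#[C:6]c1ccccn1` has C2-C6 drawn as a triple bond; C2 carries a methyl group, and C6 carries a pyridine ring, attached through the ring carbon beside the pyridine nitrogen. N5-C2 joins the two atoms that bear the ethyl and the methyl group, and N8-C6 joins the unsubstituted azide end to the carbon with the pyridine ring. The two new bonds link the two molecules into the product `CC[n:5]1[n:4][n:8][c:6](-c2ccccn2)[c:2]1C`, a triazole: a five-membered ring of N5, N4, N8, C6 and C2, drawn with no formal charge on any atom. No bond breaks as drawn. The former double bonds N5-N4 and N4-N8 and the former triple bond C2-C6 are ring bonds of the product. For both reaction energies the reactant side's energy is taken off the product side's: a difference between the separate, relaxed molecules of the two sides; the level is B3LYP-D3(BJ)/def2-SVP in the gas phase, for geometries and harmonic frequencies too; the class is one in which two molecules become one; 298.15 K, every species an ideal gas at 1 atm. A correction of +19.8 kcal/mol leads from this step's reaction energy of -79.7 kcal/mol in electronic energy to -59.9 kcal/mol in free energy. By itself the entropy term is +16.3 kcal/mol: of two molecules' translation and rotation only one molecule's is left in the product; the rest of the correction, +3.5 kcal/mol, is zero-point energy and thermal enthalpy. For the 22,021 computed steps of whatever class in which two molecules become one, the largest with 28 non-hydrogen atoms, +18.1 kcal/mol is the median correction, and from +16.1 kcal/mol to +19.7 kcal/mol lie four in five; for a similar step of a class not counted here: add 18.1 kcal/mol to its electronic reaction energy; margin 2.0 kcal/mol. That margin comes from the classes counted, most of them cycloadditions, and does not hold for every class: many steps that join two molecules add only about 15 kcal/mol. In this one class 427 steps are counted: median correction +18.3 kcal/mol, four fifths of them between +16.9 kcal/mol and +19.8 kcal/mol; this step's own correction lies at the upper end of that range. On a further step of the class the estimate of the reaction energy in free energy is its electronic reaction energy plus 18.3 kcal/mol, give or take 1.5 kcal/mol, as far as that range reaches from the median; what the margin covers is the correction's spread, not the error of a reaction energy. For this step the count of molecules alone leads to -61.6 kcal/mol, the calculation to -59.9 kcal/mol: a gap of 1.7 kcal/mol, inside the count's margin of 2.0 kcal/mol. With the class known, -79.7 kcal/mol plus 18.3 kcal/mol comes to -61.4 kcal/mol, which leaves 1.5 kcal/mol to the computed -59.9 kcal/mol, inside the class's margin of 1.5 kcal/mol; here the class's rule comes nearer.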